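`[H]/N=[C:6]1\[NH:8][NH:7][CH2:4][N:5]1N`

Two bonds have to break, C4-N5 and N8-C6, and nothing new has to be made. That much can be read from the drawing, and it is worth reading slowly before trusting any number.

The starting molecule is `[H]/N=[C:6]1\[NH:8][NH:7][CH2:4][N:5]1N`. It is a ring of five members: C6, N8, N7, C4 and N5. C6 carries an imine nitrogen outside the ring, and N5 carries an amino group outside the ring. C4 is a methylene carbon that sits between N7 and N5. Cut C4-N5 and cut N8-C6, and the ring comes apart into two fragments. One keeps the chain C4, N7, N8 and is drawn as `[H]/[N:8]=[NH+:7]/[CH2-:4]`, with a formal negative charge on C4 and a formal positive charge on N7. The other keeps N5 and C6 with both of their outside nitrogens and is drawn as `[NH+]#[C:6][N-:5]N`, with a formal negative charge on N5. In the drawings N8-N7 rises to a double bond, and the bond from C6 to its outside nitrogen rises to a triple bond. The reacting atoms are the five ring atoms themselves.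

What remains open? Do the two cuts happen side by side, or does one wait for the other? Where on the path does the top lie? How high is it? Every one of these needs a computed quantity, and each quantity needs its definition stated beforehand.

On definitions, bond orders are Wiberg bond orders in the IAO basis and charges are IAO charges. For the energies, energies are given in electronic energy at B3LYP-D3(BJ)/def2-SVP in the gas phase, unless something else is named, and a barrier is counted from the minimum at the reactant end of the path.

The place to begin looking is the reactant end of the stretch, with an eye on the methylene carbon and its ring neighbour N5 on one side, and on the guanidine carbon and N8 on the other. In the calculation, at 3% of the stretch of the path in which the bonds change the electronic energy at B3LYP-D3(BJ)/def2-SVP in the gas phase is 30.3 kcal/mol above the minimum at the reactant end of the path, with C4-N5 at 1.75 Å (bond order 0.83), N8-C6 at 1.41 Å (1.07).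

A single point says where the atoms stand there and nothing about what comes next. The thing to check now is the same pair of distances and the same pair of bond orders close to the product end, read against the energy that goes with them. There, at 76% of that stretch the energy is 62.6 kcal/mol, with C4-N5 at 2.67 Å (bond order 0.12), N8-C6 at 2.01 Å (0.31).

Is there a sequence between the two cuts? On that question, along the path N8-C6 lags behind C4-N5.

A sceptic also wants to know where each bond passes its own midpoint. For the methylene side, C4-N5 is half changed at 38% of the stretch of the path in which the bonds change. For the guanidine side, N8-C6 is half changed at 64% of that stretch.

And the top of the path, where does it fall within this stretch? According to the computed path, the transition state lies at 64% of that stretch.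

Only the height is left. The path's own top corresponds to a barrier of 65.1 kcal/mol in electronic energy above the minimum at the reactant end of the path at B3LYP-D3(BJ)/def2-SVP in the gas phase. One model is one opinion, and a second energy on the same geometries is worth asking for; it comes out as a barrier of 73.0 kcal/mol in electronic energy above the minimum at the reactant end of the path at ωB97M-V/def2-TZVP//B3LYP-D3(BJ)/def2-SVP in the gas phase.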